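`CO[C:6]1=[C:2](OC)[C@@H:1](Cc2ccccc2)[C:9]1=O`

Let us start with what sits on the ring as drawn. C6 and C2 each carry a methoxy group, C1 carries a hydrogen and a benzyl group, and C9 carries the carbonyl oxygen. C9 is bonded to both C1 and C6. The ring as drawn has four members. We write the step on the board as `CO[C:6]1=[C:2](OC)[C@@H:1](Cc2ccccc2)[C:9]1=O>>CO[C:6](/[C:2](OC)=[CH:1]\Cc1ccccc1)=[C:9]=O`. The step drawn here, read from left to right, is an electrocyclic ring opening of a cyclobutenone to a vinylketene.

Let us read across the arrow. C9-C1 breaks. C2-C1 rises to a double bond, C6-C2 drops to a single bond, and C9-C6 rises to a double bond. The two methoxy groups stay on C6 and C2, and the benzyl group stays on C1.

What should we look for along the way? The forecaster reasoned that a strong ring bond had to break with no new bond to compensate, which is partly mistaken: no new σ bond forms, but the opening gains a π bond, and strain weakens the bond that breaks. It expected that cost to govern the climb, with the two methoxy groups trimming a little from it. The forecaster judged the overall energy balance to be roughly even, and it reasoned that the transition state should therefore sit midway. The forecaster pictured the breaking of the ring bond and the shift of the ring double bond as one concerted event, with a single saddle on the way across.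

Now we need energies. Barriers are counted from the minimum at the reactant end of the path; unless something else is named they are given in electronic energy, in the gas phase, at B3LYP-D3(BJ)/def2-SVP. The bond orders are of Wiberg's kind, in the IAO basis.

The bond to watch is C9-C1. At 50% of the stretch of the path in which the bonds change the electronic energy at B3LYP-D3(BJ)/def2-SVP in the gas phase is 31.9 kcal/mol above the minimum at the reactant end of the path, with C9-C1 at 2.19 Å (bond order 0.39).

Where does the transition state lie? The transition state comes at 56% of the stretch of the path in which the bonds change. The blind forecast that the transition state would be central does not hold: judged by how far the bond changes have come, the transition state is late.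

How high is that saddle? The calculation gives a barrier of 32.2 kcal/mol in electronic energy above the minimum at the reactant end of the path at B3LYP-D3(BJ)/def2-SVP in the gas phase. Beside it we write a barrier of 36.0 kcal/mol in electronic energy above the minimum at the reactant end of the path at ωB97M-V/def2-TZVP//B3LYP-D3(BJ)/def2-SVP in the gas phase. The blind forecast of 28.0 kcal/mol for the barrier in electronic energy above the minimum at the reactant end of the path at B3LYP-D3(BJ)/def2-SVP in the gas phase came out 4.2 kcal/mol too low.

We come back to C9-C1 on the far side of the saddle. At 75% of the stretch of the path in which the bonds change the electronic energy at B3LYP-D3(BJ)/def2-SVP in the gas phase is 30.1 kcal/mol above the minimum at the reactant end of the path, with C9-C1 at 2.48 Å (bond order 0.17). The point at 75% of that stretch is not the path's end: its energy stands 10.1 kcal/mol above the minimum at the product end of the path. The calculation finds a reaction energy in electronic energy between the minima at the two ends of the path at B3LYP-D3(BJ)/def2-SVP in the gas phase that comes to 20.0 kcal/mol. At this level, and between these minima, the step is more uphill than the roughly even balance that the forecaster expected.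

How many stages does the path have? The blind forecast that the path would run in one stage holds: the path has a single stage.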